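Student: Which bonds have to be made and broken in this reaction, named by their atom labels?

Tutor: The labelled atoms on the two sides of `C[C:7]#[N+:5][CH-:8][C:1](F)=[CH2:6]>>C[C:7]1=[N:5][CH:8]=[C:1](F)[CH2:6]1` give the answer.

As drawn, from left to right, this step is a 1,5-electrocyclisation of a C-vinyl nitrile ylide.

One bond has to be made, C7-C6, and no pair of atoms bonded on the left is parted on the right. The left side is an open chain with a formal positive charge on N5 and a formal negative charge on C8, and a triple bond joins C7 to N5. The right side is a neutral five-membered ring of C7, N5, C8, C1 and C6. The drawn bond orders change as well. C7-N5 is triple on the left and double on the right. C8-C1 rises to a double bond. C1-C6, the double bond of the vinyl group, drops to a single bond. At the reacting atoms, C7 carries a methyl group, C1 a fluorine atom and C8 one hydrogen, and C6 is a methylene end with two hydrogens.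

The class is one in which one molecule becomes another; geometries, harmonic frequencies and energies are all computed at B3LYP-D3(BJ)/def2-SVP in the gas phase; each reaction energy is the difference between the reactant and the product, each at its lowest located minimum: what the product side has, less what the reactant side has. A correction of +2.1 kcal/mol leads from this step's reaction energy of -36.7 kcal/mol in electronic energy to -34.6 kcal/mol with zero-point energy. The correction is a change in zero-point energy, the energy that every vibration keeps even at absolute zero: as many molecules leave as entered, and what changes is how stiff the vibrations are. Across all classes, over 14,077 computed steps in which one molecule becomes another (none larger than 26 non-hydrogen atoms), the corrections centre on a median of 0.0 kcal/mol, with four in five between -0.9 kcal/mol and +1.8 kcal/mol; for a step whose class is not counted, that gives: the electronic reaction energy as it stands, margin 1.8 kcal/mol. Among 99 counted steps of this class the median correction is +1.9 kcal/mol; +1.6 kcal/mol to +2.1 kcal/mol holds four in five; this step's own correction lies at the upper end of that range. To estimate the reaction energy with zero-point energy of a further step of this class, add 1.9 kcal/mol to its electronic reaction energy and allow 0.3 kcal/mol, as far as that range reaches from the median; such a margin covers the correction alone and says nothing of how accurate either reaction energy is. On this step the coarser rule adds nothing: -36.7 kcal/mol against -34.6 kcal/mol computed, 2.1 kcal/mol apart, outside the coarser rule's margin of 1.8 kcal/mol. The class's rule yields -36.7 kcal/mol plus 1.9 kcal/mol, that is -34.8 kcal/mol, and leaves 0.2 kcal/mol to the computed -34.6 kcal/mol: inside the class's margin of 0.3 kcal/mol; on this step the class's rule is the closer of the two. With the geometries unchanged, a better level, ωB97M-V/def2-TZVP, gives this step an electronic reaction energy of -45.7 kcal/mol.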